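`O=[N+:1]([O-])[C:4](c1ccncc1)(c1ccncc1)[C:2](=[O:7])[O-:5]`

One bond has to break in this step: C2-C4, the link between the carboxylate carbon C2 and the carbon C4 that bears the nitro group. As drawn, no bond forms between atoms that start apart. The reaction as drawn is `O=[N+:1]([O-])[C:4](c1ccncc1)(c1ccncc1)[C:2](=[O:7])[O-:5]>>[O:7]=[C:2]=[O:5].[O-][N+:1]([O-])=[C:4](c1ccncc1)c1ccncc1`. As drawn, from left to right, this step is a loss of carbon dioxide from a nitroacetate anion.

On the left, C4 has four neighbours: N1, C2 and one carbon from each of two six-membered pyridine rings, each ring attached at the position opposite its ring nitrogen. C2 carries O5 and O7, with the negative charge drawn on O5 and a double bond drawn to O7. N1 carries a formal positive charge, one oxygen drawn double and one oxygen with a negative charge. On the right, C2 stands between O5 and O7 as carbon dioxide, drawn with no charge. O5-C2 rises to a double bond. C4 now has three neighbours, and C4-N1 rises to a double bond, with both oxygens on N1 drawn with a negative charge. Both sides of the arrow carry the same net charge, and the two pyridine rings are drawn alike on both sides.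

The drawing leaves three matters open: the place of the transition state, its height and the state of the breaking bond there. They are taken in turn. What follows is electronic energy at B3LYP-D3(BJ)/ma-def2-SVP (with p functions on hydrogen) in a conductor-like polarizable continuum model of water, with each barrier counted from the minimum at the reactant end of the path, wherever nothing else is named; the geometries were optimised in that medium too. Bond orders are Wiberg bond orders in the IAO basis.

Where does the transition state lie? The transition state comes at 49% of the stretch of the path in which the bonds change. How high does it stand? The climb comes out as a 6.4 kcal/mol barrier in electronic energy above the minimum at the reactant end of the path at B3LYP-D3(BJ)/ma-def2-SVP (with p functions on hydrogen) in a conductor-like polarizable continuum model of water. Beside it, the calculation also gives a 10.5 kcal/mol barrier in electronic energy above the minimum at the reactant end of the path at ωB97M-V/def2-TZVP//B3LYP-D3(BJ)/ma-def2-SVP (with p functions on hydrogen) in a conductor-like polarizable continuum model of water.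

The atoms to watch at the top of the path are C2 and C4. 51% of the way along the stretch of the path in which the bonds change, the electronic energy at B3LYP-D3(BJ)/ma-def2-SVP (with p functions on hydrogen) in a conductor-like polarizable continuum model of water lies 6.4 kcal/mol above the minimum at the reactant end of the path; C2-C4 measures 2.10 Å (bond order 0.36). How far has the breaking bond gone in its bond order at the transition state? At the transition state the breaking bond stands at 54% of its change in bond order; under 40% counts as early and over 60% as late, so it is central; the per cent of the stretch measures something else, the place on the way. At what place on the path does C2-C4 reach the midpoint of its change? C2-C4 is half changed at 46% of the stretch of the path in which the bonds change. The path has a single stage.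

Beyond the barrier, C2 and C4 are again the atoms to read. 95% of the way along the stretch of the path in which the bonds change, the electronic energy at B3LYP-D3(BJ)/ma-def2-SVP (with p functions on hydrogen) in a conductor-like polarizable continuum model of water lies 0.9 kcal/mol above the minimum at the reactant end of the path; C2-C4 measures 2.57 Å (bond order 0.05). The point at 95% of that stretch is not the path's end: its energy stands 7.2 kcal/mol above the minimum at the product end of the path. The calculation gives a -6.3 kcal/mol reaction energy in electronic energy between the minima at the two ends of the path at B3LYP-D3(BJ)/ma-def2-SVP (with p functions on hydrogen) in a conductor-like polarizable continuum model of water.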